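Two bonds have to be made in `FC(F)(F)[C:7]#[N+:6][S-:9].C[CH:5]=[O:1]>>C[C@@H:5]1[S:9][N:6]=[C:7](C(F)(F)F)[O:1]1`, and you can name them by their labels: C7-O1 and S9-C5. What has to be broken? No bond goes completely; C7-N6 and O1-C5 stay in place with a changed order. The step drawn here, read from left to right, is a 1,3-dipolar cycloaddition of a nitrile sulfide to a carbonyl group.

Start with the molecule on the left, `FC(F)(F)[C:7]#[N+:6][S-:9]`. What do you see in it? A chain of three atoms, C7, N6 and S9, with a triple bond joining C7 to N6 and a single bond joining N6 to S9. N6 carries a formal plus charge and S9 a formal minus charge. C7, at the other end of the chain, bears the trifluoromethyl group, and that group has no bond on the list of changes.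

Now the partner, `C[CH:5]=[O:1]`, which is acetaldehyde. Its carbonyl carbon C5 bears a methyl group and one hydrogen, and a double bond joins C5 to the oxygen O1.

Which end of the chain goes to which atom of the carbonyl group? Read it off the drawing: the carbon end, C7, takes the oxygen O1, and the sulfur end, S9, takes the carbon C5. Both ends of the chain are used, and so are both atoms of the carbonyl group. C7-N6, drawn triple on the left, is drawn double on the right. O1-C5 drops to a single bond. And the two formal charges? Neither is drawn on the right. The nitrogen-sulfur bond stands as a single bond on both sides.

What is new in `C[C@H:5]1[O:1][C:7](C(F)(F)F)=[N:6][S:9]1`? A five-membered ring of C5, S9, N6, C7 and O1, in which C5 now bears both sulfur and oxygen and is drawn as a stereocentre, while C7 bears oxygen and keeps its trifluoromethyl group.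

Counted from the separated molecules; in this class two molecules meet at the saddle point; all at B3LYP-D3(BJ)/def2-SVP, geometries and harmonic frequencies too, as ideal gases at 298.15 K and 1 atm each. The Gibbs free energy of activation is the electronic barrier plus the changes in zero-point energy and thermal enthalpy, plus the entropy term, which is minus the temperature times the change in entropy. 2.0 kcal/mol in electronic energy, 15.6 kcal/mol in free energy: a correction of +13.6 kcal/mol. Two molecules become one unit at the saddle point, so free motion turns into vibration: the entropy term alone comes to +12.9 kcal/mol. 42 reactions counted for the class: a median correction of +13.8 kcal/mol, four in five between +12.3 kcal/mol and +15.1 kcal/mol; here it lies inside that range. What to try on a further reaction of the class: add 13.8 kcal/mol, allow a margin of 1.5 kcal/mol; at least four cases in five stayed inside that. For this reaction the sum is 15.8 kcal/mol, the computed barrier 15.6 kcal/mol: a gap of 0.2 kcal/mol, inside the margin.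

How often such an estimate holds was counted on some computed cases of the class; for further cases it may hold less often.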